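The reactant side as drawn is one open chain: a carbon carrying a methyl group, a hydroxyl group and a hydrogen, joined through an amine nitrogen and a methylene group to a carboxylic acid.

`C[CH:6](O)NC[C:5](=O)[OH:7]>>C[C:6]1(O)NC[C:5]1=O.[OH2:7]`

On the product side a four-membered ring with a ketone stands next to a water molecule. C6-C5 and O7-H6 form, while C6-H6 and C5-O7 break. For the water and the ring, at the product end of the path the product molecules lie side by side in one complex.

Reactant end of the path, transition state, product end: in that order, the named atoms' IAO charges, at B3LYP-D3(BJ)/def2-SVP, in e: C6 0.20, 0.12, 0.28; H6 0.11, 0.31, 0.34; O7 -0.45, -0.56, -0.68; C5 0.53, 0.43, 0.37. H6 is the hydrogen on the carbon that holds the methyl and hydroxyl groups, and it ends up in the water; on the way to the transition state H6 has become more positive by 0.20 e: the largest such shift among the named atoms.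

Again reactant end, transition state, product end of the path: the Wiberg orders (IAO basis, at B3LYP-D3(BJ)/def2-SVP) of the bonds that change: C6-C5 0.00, 0.36, 0.89; O7-H6 0.00, 0.45, 0.88; C6-H6 0.92, 0.26, 0.00; C5-O7 1.13, 0.51, 0.01. C6-H6 is the bond from that hydrogen to its carbon, and C6-C5 is the link to the acid carbon that closes the ring; of the bonds that form or break, C6-H6, which breaks, has come furthest at the transition state, 72% of its change in bond order, and C6-C5, which forms, least, 40%. Over the bonds that form or break (C6-C5, O7-H6, C6-H6 and C5-O7) the synchronicity at the transition state comes to 0.89; at 1 all of them would have gone through the same share of their change in bond order. The transition state has a single imaginary frequency of 1552i cm-1; of the stretching of the four forming and breaking bonds in that mode C6-H6 makes up the largest share, 54%. H6 sits between its old carbon partner C6 and the acid hydroxyl oxygen O7, as one corner of the ring of four reacting atoms at the transition state. Added up over the changing bonds that end at one atom, the Wiberg orders at the reactant end of the path, at the transition state and at the product end come to: H6 (O7-H6 and C6-H6): 0.92, 0.71, 0.88, lowest at the transition state. For this ring closure with release of water the calculation gives a barrier in electronic energy above the minimum at the reactant end of the path at ωB97M-V/def2-TZVP//B3LYP-D3(BJ)/def2-SVP in the gas phase that comes to 90.0 kcal/mol.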